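`CC/[CH:7]=[N+:8](/C)[O-:6].FC(F)(F)C[C:1]#[CH:3]>>CC[C@H:7]1[N:8](C)[O:6][CH:3]=[C:1]1CC(F)(F)F`

`CC/[CH:7]=[N+:8](/C)[O-:6].FC[C:1]#[CH:3]>>CC[C@@H:7]1[N:8](C)[O:6][CH:3]=[C:1]1CF`

The pair shown is made of two reactions of a single class: each time, from left to right as drawn, a 1,3-dipolar cycloaddition of a nitrone to an alkyne.

A single change separates the two structures: the trifluoromethyl member has a trifluoromethyl group where the fluoro member has a fluorine atom, on the methylene carbon of the alkyne. On the left-hand side of each reaction stand two molecules. One is the nitrone, identical in both members, with an ethyl group on C7, a methyl group on N8, a formal positive charge on N8 and a formal negative charge on O6. The other is a terminal alkyne, whose C1 carries the methylene carbon and whose C3 carries a hydrogen. On the right-hand side stands one neutral molecule with a ring of five atoms, in the sequence C7, N8, O6, C3, C1. Two bonds are new there, C7-C1 and O6-C3, and they close the ring. The C7-N8 double bond drops to a single bond, and the C1-C3 triple bond is now a double bond. The formal charges on N8 and O6 are gone. The changed group stands further off from these atoms: on the left-hand side it is attached to the methylene carbon bonded to C1, and on the right-hand side it stands on that methylene carbon, outside the ring.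

Which member has the lower, that is the more negative, reaction energy is said only for differences above 1.0 kcal/mol; what is compared throughout is the electronic reaction energy in the gas phase; a reaction energy is, for both members, the difference between the separate, relaxed molecules of the two sides, left-hand side subtracted from right-hand side; at neither level is a structure relaxed again: reactants and products stand as optimised at B3LYP-D3(BJ)/def2-SVP.

Taken at B3LYP-D3(BJ)/def2-SVP, the reaction energy is -51.4 kcal/mol in the trifluoromethyl member's case and -52.6 kcal/mol in the fluoro member's; the two differ by 1.2 kcal/mol, with the fluoro member the lower.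

At B3LYP-D3(BJ)/def2-TZVP the trifluoromethyl member shows a reaction energy of -43.0 kcal/mol, the fluoro member one of -44.4 kcal/mol: the fluoro member is lower in reaction energy by 1.4 kcal/mol.

Run the fluoro member's reaction forwards and the trifluoromethyl member's backwards, on paper: the energy of that exchange is the fluoro member's reaction energy less the trifluoromethyl member's.

The shifts from B3LYP-D3(BJ)/def2-SVP to B3LYP-D3(BJ)/def2-TZVP are +8.4 kcal/mol (the trifluoromethyl member) and +8.2 kcal/mol (the fluoro member); the difference reads -1.2 kcal/mol at B3LYP-D3(BJ)/def2-SVP and -1.4 kcal/mol at B3LYP-D3(BJ)/def2-TZVP and so changes by 0.2 kcal/mol.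

From 461 reactions of this class 482 pairs were formed and counted: a pair's difference changes by a median of 0.6 kcal/mol, against 7.5 kcal/mol for a reaction energy alone, both as sizes; in eight pairs out of ten the change is 1.1 kcal/mol or less; of 315 pairs with a lower member at B3LYP-D3(BJ)/def2-SVP, that member is still the lower at B3LYP-D3(BJ)/def2-TZVP in 285, the other one in none, and the call is too close in 30; this pair was itself counted for the class.

Given a further pair from this class, take the difference as it stands at B3LYP-D3(BJ)/def2-SVP and use that value at B3LYP-D3(BJ)/def2-TZVP: eight pairs out of ten stay within 1.1 kcal/mol; the ranking is kept in 285 of 315 ranked pairs; for a single reaction energy the median shift is 7.5 kcal/mol: at least twice a difference's 0.6 kcal/mol; the 1.1 kcal/mol reflects how the differences scatter, not how accurate either level is.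

Carried over unchanged, this pair's difference would be off by 0.2 kcal/mol, within the 1.1 kcal/mol allowed; and the fluoro member keeps the lower reaction energy from B3LYP-D3(BJ)/def2-SVP to B3LYP-D3(BJ)/def2-TZVP.

How often such an estimate holds was counted on some computed cases of the class; for further cases it may hold less often.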